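Start with the ketone `CC(=O)OC[C:5](C(F)(F)F)=[O:3]`: its carbonyl carbon C5 carries a trifluoromethyl group on one side and a methylene on the other, and that methylene is tied to the oxygen of an ester group. Its partner is the alcohol `[CH3:6][OH:9]`, where C6 carries three hydrogens and O9, and O9 carries H9. The whole step as drawn is `[CH3:6][OH:9].CC(=O)OC[C:5](C(F)(F)F)=[O:3]>>[CH2:6]=[O:9].CC(=O)OC[C@@H:5](C(F)(F)F)[OH:3]`. The step drawn here, read from left to right, is an uncatalysed transfer of two hydrogens from an alcohol to a carbonyl group. H6 moves from C6 to C5, and H9 moves from O9 to O3. So H6-C6 and O9-H9 break, while H6-C5 and H9-O3 form. C6-O9 rises to a double bond and C5-O3 drops to a single bond.

From these structures the forecaster reasoned that C6 would be a demanding donor, since it would have no substituent to help. It expected the trifluoromethyl group and the ester-bearing methylene to make C5 a good taker of H6, which should pull the barrier down. It also expected the trifluoromethyl group to make O3 a poorer base, so the transfer of H9 should be less eager. The forecaster reasoned that no catalyst and no solvent would help to pay for the barrier. It expected H9 to lie against O3 from the start, so H9-O3 should change before O9-H9. The forecaster pictured H9 shifting position before the heavier shift of H6, which should give a path in two stages through a single transition state. A strong acceptor and a reluctant donor should put the transition state central.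

For all that comes next, energies are given in electronic energy at B3LYP-D3(BJ)/def2-SVP in the gas phase, unless something else is named, and a barrier is counted from the complex of the two partners. Likewise, the bond orders are of Wiberg's kind, in the IAO basis and the charges are IAO charges.

At H6 and H9, the calculation finds that 26% into the stretch of the path in which the bonds change, the electronic energy at B3LYP-D3(BJ)/def2-SVP in the gas phase stands at 13.5 kcal/mol above the complex of the two partners; H6-C5 is 1.70 Å long (bond order 0.12), H9-O3 is 1.54 Å long (0.13), H6-C6 is 1.13 Å long (0.81), O9-H9 is 0.98 Å long (0.73).

Where does the transition state lie? The transition state comes at 51% of the stretch of the path in which the bonds change. The blind forecast that the transition state would be central holds: judged by how far the bond changes have come at the transition state, 48% on average (under 40% early, over 60% late), the transition state is central; the per cent of the stretch says where it lies on the way, which is another measure.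

The height of that saddle comes out as a 29.9 kcal/mol barrier in electronic energy above the complex of the two partners at ωB97M-V/def2-TZVP//B3LYP-D3(BJ)/def2-SVP in the gas phase. The path itself carries a 23.3 kcal/mol barrier in electronic energy above the complex of the two partners at B3LYP-D3(BJ)/def2-SVP in the gas phase. The blind forecast of 32.0 kcal/mol for the barrier in electronic energy above the complex of the two partners at B3LYP-D3(BJ)/def2-SVP in the gas phase was 8.7 kcal/mol too high.

Do the bonds change together or one after the other? Along the path H6-C6 and O9-H9 change together. On the sequence at H9, the blind forecast that H9-O3 would change before O9-H9 along the path stays open: the calculation does not settle it. The forecast that the path would run in two stages does not hold: along the path the bonds change in one stage.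

Turning back to H6 and H9, the calculation shows that 97% into the stretch of the path in which the bonds change, the electronic energy at B3LYP-D3(BJ)/def2-SVP in the gas phase stands at 5.2 kcal/mol above the complex of the two partners; H6-C5 is 1.10 Å long (bond order 0.84), H9-O3 is 0.98 Å long (0.76), H6-C6 is 1.77 Å long (0.07), O9-H9 is 1.65 Å long (0.11). At 97% of that stretch the path is not yet at its end: the energy there lies 11.4 kcal/mol above the minimum at the product end of the path. The step comes with a reaction energy of -6.2 kcal/mol in electronic energy between the minima at the two ends of the path at B3LYP-D3(BJ)/def2-SVP in the gas phase.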